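The groups at the reacting atoms come straight off the drawing: `O=[C:6]=[CH:9]Cl.C[CH:2]=[O:4]>>C[C@@H:2]1[C@H:9](Cl)[C:6](=O)[O:4]1`. As drawn, from left to right, this step is a [2+2] cycloaddition of a ketene with a carbonyl compound to a beta-lactone.

On the left sits chloroketene, `O=[C:6]=[CH:9]Cl`. Its C9 carries one chlorine and one hydrogen, and those are the only substituents on the ketene. C6 is the middle carbon of the cumulated unit: a double bond to C9 on one side, a double bond to an unlabelled terminal oxygen on the other, and no hydrogen or other group at all. The partner is acetaldehyde, `C[CH:2]=[O:4]`. Its carbonyl carbon C2 carries a methyl group and one hydrogen, and O4 is the carbonyl oxygen, bonded to C2 alone.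

Now the pairing of atoms. The chlorine-bearing carbon C9 joins the aldehyde carbon C2, and the ketene carbon C6 joins the aldehyde oxygen O4. Two bonds form, C9-C2 and C6-O4. C9-C6 drops to a single bond, and C2-O4 drops to a single bond. The double bond from C6 to the unlabelled oxygen stands on both sides of the arrow, and no atom leaves.

New in the product, `C[C@@H:2]1[C@H:9](Cl)[C:6](=O)[O:4]1`, is a four-membered ring made of C2, C9, C6 and O4. C6 now bears O4 and keeps its carbonyl oxygen, C9 keeps its chlorine and hydrogen, and C2 keeps its methyl group and hydrogen. C2 and C9 are drawn as stereocentres, and neither reactant has one.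

Gas phase, electronic energies, barriers from the separated molecules; the geometries come from B3LYP-D3(BJ)/def2-SVP. The barrier of this step: 14.2 kcal/mol at B3LYP-D3(BJ)/def2-SVP; 16.8 kcal/mol at B3LYP-D3(BJ)/def2-TZVP; the move, +2.6 kcal/mol. For that change the class's median is +3.0 kcal/mol over 357 steps computed alike; eight of ten lie between +2.2 kcal/mol and +4.1 kcal/mol; this step lies inside that span. For a next step of this class computed alike: add the class's median to the barrier at B3LYP-D3(BJ)/def2-SVP and allow for 1.1 kcal/mol: so near the sum came to the barrier at B3LYP-D3(BJ)/def2-TZVP in eight of ten or more of these steps. For this step the sum is 17.2 kcal/mol and the barrier at B3LYP-D3(BJ)/def2-TZVP 16.8 kcal/mol: 0.4 kcal/mol apart, within the allowance.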